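As drawn, the diene `[CH2:3]=[CH:9][C:8](=[CH2:5])C` carries a methyl group on C8, one of its two inner carbons, while the other inner carbon, C9, bears only hydrogen; both ends, C3 and C5, are methylene groups. Its partner `O=C1[CH:6]=[CH:4]C(=O)C(Cl)=C1` is a six-membered ring with two carbonyl groups and two ring double bonds. One of these double bonds bears a chlorine atom. The other, C6-C4, bears hydrogen on both carbons, and each of these carbons sits next to a carbonyl carbon. This unsubstituted double bond is the one that reacts, as the labelled equation shows: `C[C:8]([CH:9]=[CH2:3])=[CH2:5].O=C1C=C(Cl)C(=O)[CH:4]=[CH:6]1>>C[C:8]1=[CH:9][CH2:3][C@@H:6]2C(=O)C=C(Cl)C(=O)[C@@H:4]2[CH2:5]1`.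

Read from the structures, C3-C6 forms and C5-C4 forms. C3-C9 drops to a single bond, as do C8-C5 and C6-C4, while C9-C8 rises to a double bond. The product `CC1=CC[C@@H]2C(=O)C=C(Cl)C(=O)[C@@H]2C1` is thus a pair of fused six-membered rings in which the methyl group stands on the new double bond and the chlorine-bearing double bond is left untouched. At the saddle point the reacting atoms form a ring of six atoms, and the arrangement located is the exo one.

How high is the barrier of this step, and how does the number depend on the level at which it is evaluated? One convention comes before any value: energies are given in electronic energy at B3LYP-D3(BJ)/def2-SVP in the gas phase, unless something else is named, and a barrier is counted from the separated molecules. The saddle point and the minima on both sides were optimised at that level alone, and every other level enters as a single point on those structures.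

For the geometry's own level, the calculation gives a barrier in electronic energy above the separated molecules at B3LYP-D3(BJ)/def2-SVP in the gas phase that comes to 9.1 kcal/mol, along with a reaction energy of -44.5 kcal/mol in electronic energy between the separate, relaxed molecules of the two sides at B3LYP-D3(BJ)/def2-SVP in the gas phase. What remains once the dispersion term is left out? The same structures then yield a barrier in electronic energy above the separated molecules at B3LYP/def2-SVP//B3LYP-D3(BJ)/def2-SVP in the gas phase that comes to 20.0 kcal/mol. Put as a difference, at B3LYP-D3(BJ)/def2-SVP, in electronic energy, the D3(BJ) dispersion term lowers the barrier, counted from the separated molecules, by 10.8 kcal/mol.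

Next in line is the other basis set. Here the computed value is a barrier in electronic energy above the separated molecules at B3LYP-D3(BJ)/def2-TZVP//B3LYP-D3(BJ)/def2-SVP in the gas phase that comes to 12.3 kcal/mol. As for the shift, set against B3LYP-D3(BJ)/def2-SVP, B3LYP-D3(BJ)/def2-TZVP//B3LYP-D3(BJ)/def2-SVP raises the barrier, counted from the separated molecules, by 3.2 kcal/mol, both in electronic energy in the gas phase. The reaction energy is evaluated here as well, giving a reaction energy of -36.3 kcal/mol in electronic energy between the separate, relaxed molecules of the two sides at B3LYP-D3(BJ)/def2-TZVP//B3LYP-D3(BJ)/def2-SVP in the gas phase.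

The remaining level differs in both parts of its name. It returns a barrier in electronic energy above the separated molecules at M06-2X/6-31G(d)//B3LYP-D3(BJ)/def2-SVP in the gas phase that comes to 12.0 kcal/mol and a reaction energy of -49.6 kcal/mol in electronic energy between the separate, relaxed molecules of the two sides at M06-2X/6-31G(d)//B3LYP-D3(BJ)/def2-SVP in the gas phase. For this last entry, set against B3LYP-D3(BJ)/def2-SVP, M06-2X/6-31G(d)//B3LYP-D3(BJ)/def2-SVP raises the barrier, counted from the separated molecules, by 2.9 kcal/mol, both in electronic energy in the gas phase. Outside that comparison, ωB97M-V/def2-TZVP, which benchmarks usually find more accurate, gives this step a barrier of 15.8 kcal/mol and a reaction energy of -45.8 kcal/mol on the same geometries.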